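In `C[N+:3](=[CH2:2])[CH2-:4].COC[CH:6]=[C:1](C)C>>COC[C@@H:6]1[CH2:2][N:3](C)[CH2:4][C:1]1(C)C`, do the two new carbon-carbon bonds advance evenly when one alkene carbon carries two methyl groups and the other a hydrogen and a methoxymethyl group?

The step drawn here, read from left to right, is a 1,3-dipolar cycloaddition of an azomethine ylide to an alkene. Partner A is `[CH2:2]=[N+:3]([CH2-:4])C`, which bears C2, N3 and C4, and partner B is `COC[CH:6]=[C:1](C)C`, which bears C1 and C6.

The drawing settles the connectivity. C2 and C4 are the two methylene ends attached to N3, and N3 also bears a methyl group. On the alkene, C1 holds the two methyl groups and C6 holds the methoxymethyl group. C2-C6 forms, C4-C1 forms, and a five-membered ring closes with N3 as its only heteroatom. C6-C1 drops to a single bond, and C2-N3 drops to a single bond. N3-C4 is drawn single on the two sides of the arrow.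

Three questions remain open. What does the saddle point look like, how much charge passes between the partners, and how high is the climb?

The saddle point located here is exo and has a single imaginary frequency of 266i cm-1. Its geometry has C2-C6 at 2.55 Å and C4-C1 at 2.46 Å at the transition state. C2-C6 makes up 40% of the stretching of the two forming bonds in the imaginary mode, and C4-C1 makes up 60% of the stretching of the two forming bonds in the imaginary mode.

A distance alone is a poor measure of progress, so bond orders come next. For these numbers, the bond orders are of Wiberg's kind, in the IAO basis and the charges are IAO charges, at B3LYP-D3(BJ)/def2-SVP. Which bond has come further? The saddle point carries a bond order of 0.23 for C2-C6 at the transition state and a bond order of 0.24 for C4-C1. C2-C6 stands at 23% of its change in bond order, and C4-C1 stands at 25% of its change in bond order. C4-C1 and C2-C6 are about equally far along at the transition state, with a synchronicity of 0.96 at the transition state. Among the bonds already present in the partners, the calculation has a bond order of 1.34 for C2-N3 at the transition state, a bond order of 1.33 for N3-C4 and a bond order of 1.61 for C6-C1. This is an early transition state.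

Which partner gives electrons? Partner A has given up 0.12 e of charge at the transition state, and partner B has taken up 0.12 e of charge at the transition state. On the frontier orbitals, the gap from the HOMO of partner A to the LUMO of partner B at B3LYP-D3(BJ)/def2-SVP, 4.4 eV, is smaller than the gap from the HOMO of partner B to the LUMO of partner A at B3LYP-D3(BJ)/def2-SVP, 6.5 eV.

How high is the climb to this structure, and where does the step end? Unless the sentence names something else, read every energy as electronic energy at ωB97M-V/def2-TZVP on geometries from B3LYP-D3(BJ)/def2-SVP in the gas phase and every barrier as measured from the separated molecules. The calculation gives a barrier that comes to 1.4 kcal/mol in electronic energy above the separated molecules at ωB97M-V/def2-TZVP//B3LYP-D3(BJ)/def2-SVP in the gas phase. A second count gives a barrier that comes to 5.8 kcal/mol in electronic energy above the complex of the two partners at ωB97M-V/def2-TZVP//B3LYP-D3(BJ)/def2-SVP in the gas phase. The step closes with a reaction energy that comes to -73.1 kcal/mol in electronic energy between the separate, relaxed molecules of the two sides at ωB97M-V/def2-TZVP//B3LYP-D3(BJ)/def2-SVP in the gas phase.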